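The bonds to be made and broken are read from the reaction as drawn: `C[Si](C)(C)[C:7]1=[CH:6][C:1](=O)[C@@H:3]1F>>C[Si](C)(C)/[C:7]([CH:6]=[C:1]=O)=[CH:3]/F`. One bond between two atoms is lost: C1-C3 breaks, and the four-membered ring opens with it. No bond forms between atoms that were apart in the reactant; the other three changes are changes of order along the chain of carbons that remains. Going round the ring as drawn gives C1, C3, C7, C6 and back to C1. C1 is the carbonyl carbon, C3 carries the fluorine and a hydrogen, C6 carries a hydrogen, and C7 carries the trimethylsilyl group. C6 and C7 share the ring double bond.

Counting electron pairs links the changes to one another. The pair of C1-C3 moves between C7 and C3, and the pi pair of C6-C7 moves between C1 and C6. Thus C7-C3 rises to a double bond, C1-C6 rises to a double bond, and C6-C7 drops to a single bond. C1 ends doubly bonded to both C6 and oxygen, which is a ketene unit, and the open chain runs C3, C7, C6, C1. The product `C[Si](C)(C)/[C:7]([CH:6]=[C:1]=O)=[CH:3]/F` is therefore a vinylketene. C3, a stereocentre in `C[Si](C)(C)[C:7]1=[CH:6][C:1](=O)[C@@H:3]1F`, ends as an alkene carbon bearing fluorine and hydrogen. The drawn product places the fluorine and the silyl group on opposite sides of the C7-C3 double bond. The bonds to fluorine and to silicon stay as they are on both sides of the arrow.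

No structure was relaxed in a solvent: each number there rests on single points at the gas-phase geometries and is set against the gas phase; energies are electronic, at B3LYP-D3(BJ)/def2-SVP, the barrier counted from the minimum at the reactant end of the path; 0.5 kcal/mol or less counts as about the same. The calculation finds a barrier of 35.8 kcal/mol in the gas phase for this ring opening. The conductor-like model raises the barrier by 1.0 kcal/mol in acetonitrile and raises it by 0.6 kcal/mol in toluene. SMD raises the barrier by 1.6 kcal/mol in acetonitrile and raises it by 1.3 kcal/mol in toluene. For toluene SMD leaves the barrier 0.7 kcal/mol above the conductor-like model's, the larger of the two gaps between the models. By charge is meant the IAO charge. The labelled atoms are C1, C3, C6 and C7, the carbons of the ring as drawn, and at them C1-C3 breaks, C1-C6 rises to a double bond, C7-C3 rises to a double bond and C6-C7 drops to a single bond. The labelled atoms bear about as much charge, whatever its sign, at the transition state as at the reactant end of the path. In every 100 steps computed alike whose labelled atoms bear about as much charge, signs aside, at the transition state, acetonitrile in the conductor-like model lowers the barrier in 51, raises it in 16 and leaves it about the same in 33: this step belongs to the 16 with the higher barrier; in SMD acetonitrile raises this step's barrier.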